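In `N[C:2](=O)[N:6](N)[O:8][CH3:9]>>N[C:2](=O)[N+:6](N)([O-:8])[CH3:9]`, C9-N6 forms. C9-O8 breaks in the same step. Sorted by what happens to the bonds, this step stands with steps that start from one molecule, from two public data sets, recomputed alike, in which likewise a carbon-nitrogen bond forms and a carbon-oxygen bond breaks. In the steps of one class the same bonds change and the same ones share an atom; the members have at most 10 non-hydrogen atoms. The reactant, `[CH3:9][O:8][N:6](N)[C:2](N)=O`, is an open-chain, uncharged urea. The carbonyl carbon C2 carries a terminal amino group and a double-bonded oxygen, and its third bond goes to N6. N6 is the substituted nitrogen of the urea, with three neighbours: C2, a second amino group and O8. O8 has two neighbours, N6 and the methyl carbon C9, and with C9 it forms a methoxy group on nitrogen. C9 carries three hydrogens, and O8 is its one neighbour among the non-hydrogen atoms. C9 and N6 are both bonded to O8, so the new bond joins two atoms that stand one atom apart in the reactant. In the product, `[CH3:9][N+:6](N)([O-:8])[C:2](N)=O`, the methyl group stands on N6, which bears four substituents and a formal positive charge. O8 is bonded to N6 alone and bears a formal negative charge, and the molecule as a whole is neutral. On geometries from B3LYP-D3(BJ)/def2-SVP throughout: electronic energies in the gas phase, with barriers from the minimum at the reactant end of the path. 74.6 kcal/mol at B3LYP-D3(BJ)/def2-SVP, 73.0 kcal/mol at ωB97M-V/def2-TZVP: this step's barrier moves by -1.6 kcal/mol between the two. Of its class 120 steps are computed alike: for them that move has a median of -0.6 kcal/mol, and eight of ten lie between -2.1 kcal/mol and +3.6 kcal/mol: this step lies inside that span. The class's median move, -0.6 kcal/mol, is smaller than the allowance, so it is the allowance that counts; the barrier at ωB97M-V/def2-TZVP of a next step computed alike is estimated by its barrier at B3LYP-D3(BJ)/def2-SVP with the class's median added, give or take 4.2 kcal/mol: the sum lay that near in eight of ten or more of the steps counted. This step's own barriers, 74.6 kcal/mol at B3LYP-D3(BJ)/def2-SVP and 73.0 kcal/mol at ωB97M-V/def2-TZVP, differ by 1.6 kcal/mol; the class's median added gives a sum of 74.0 kcal/mol, 1.0 kcal/mol away: within the allowance. This step is one of the 120 steps counted.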